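Look at the reaction as drawn: `C1CC[CH:6]=[N+:3]([O-:5])C1.C/[CH:4]=[CH:7]\C(F)(F)F>>C[C@H:4]1[O:5][N:3]2CCCC[C@H:6]2[C@H:7]1C(F)(F)F`. On the left, C6 is a ring carbon with one hydrogen, double-bonded to N3. N3 carries a formal plus charge and is bonded to O5, which carries a formal minus charge. C6 and N3 both belong to a six-membered ring. On the alkene, C4 bears a methyl group and C7 bears a trifluoromethyl group. Which bonds must form? C6-C7 and O5-C4, and on the right a five-membered ring of O5, N3, C6, C7 and C4 shares the N3-C6 edge with the six-membered ring.

As drawn, from left to right, this step is a 1,3-dipolar cycloaddition of a nitrone to an alkene.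

The transition state is endo, with the methyl group as the reference, and its reacting atoms form a ring of five atoms. So how high is the barrier of this step? And is that one number, or several?

Energies are given in electronic energy at ωB97M-V/def2-TZVP//B3LYP-D3(BJ)/def2-SVP in the gas phase and a barrier is counted from the separated molecules, unless something else is named. For this saddle point the calculation finds a barrier of 8.9 kcal/mol in electronic energy above the separated molecules at ωB97M-V/def2-TZVP//B3LYP-D3(BJ)/def2-SVP in the gas phase.

Now keep the saddle point and change the kind of energy. Zero-point energy is the vibrational energy that a molecule keeps even in its lowest vibrational state. With that term included, you have a barrier of 11.0 kcal/mol in electronic energy with zero-point energy above the separated molecules at ωB97M-V/def2-TZVP//B3LYP-D3(BJ)/def2-SVP in the gas phase. Next comes a barrier of 10.1 kcal/mol in enthalpy above the separated molecules at ωB97M-V/def2-TZVP//B3LYP-D3(BJ)/def2-SVP in the gas phase. What does free energy give? You arrive at a barrier of 25.5 kcal/mol in free energy (harmonic, 1 atm) above the separated molecules at ωB97M-V/def2-TZVP//B3LYP-D3(BJ)/def2-SVP in the gas phase. Treating the low modes differently brings a barrier of 25.5 kcal/mol in free energy (low modes after Grimme, 1 atm) above the separated molecules at ωB97M-V/def2-TZVP//B3LYP-D3(BJ)/def2-SVP in the gas phase. Then change the standard state, and you read a barrier of 23.6 kcal/mol in free energy (harmonic, 1 M) above the separated molecules at ωB97M-V/def2-TZVP//B3LYP-D3(BJ)/def2-SVP in the gas phase. With both changes in place, the figure is a barrier of 23.6 kcal/mol in free energy (low modes after Grimme, 1 M) above the separated molecules at ωB97M-V/def2-TZVP//B3LYP-D3(BJ)/def2-SVP in the gas phase.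

Now return to electronic energy, hold the geometries and vary the method. What comes out? On the geometries optimised at B3LYP-D3(BJ)/def2-SVP, the saddle point's and those of the minima on both sides, the barrier in electronic energy above the separated molecules in the gas phase comes to 2.5 kcal/mol at B3LYP-D3(BJ)/def2-SVP, 12.0 kcal/mol at B3LYP/6-31G(d), 2.6 kcal/mol at B3LYP-D3(BJ)/6-31G(d), 7.2 kcal/mol at M06-2X/6-311+G(d,p) and 8.9 kcal/mol at ωB97M-V/def2-TZVP.

Take each method against the one that made the geometries. For the first, with B3LYP-D3(BJ)/def2-SVP as the reference, B3LYP/6-31G(d)//B3LYP-D3(BJ)/def2-SVP gives a barrier, counted from the separated molecules, that is 9.5 kcal/mol higher, in electronic energy in the gas phase. For the second, with B3LYP-D3(BJ)/def2-SVP as the reference, B3LYP-D3(BJ)/6-31G(d)//B3LYP-D3(BJ)/def2-SVP moves the barrier, counted from the separated molecules, by no more than 0.1 kcal/mol, in electronic energy in the gas phase: the two values count as about the same. For the third, with B3LYP-D3(BJ)/def2-SVP as the reference, M06-2X/6-311+G(d,p)//B3LYP-D3(BJ)/def2-SVP gives a barrier, counted from the separated molecules, that is 4.7 kcal/mol higher, in electronic energy in the gas phase.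

What happens when you surround the molecules with a continuum? In the calculation, at B3LYP-D3(BJ)/def2-SVP, in electronic energy, a conductor-like polarizable continuum model of acetonitrile in place of the gas phase raises the barrier, counted from the separated molecules, by 5.1 kcal/mol. The second model of that solvent tells you that at B3LYP-D3(BJ)/def2-SVP, in electronic energy, the SMD (solvation model based on density) continuum model of acetonitrile in place of the gas phase raises the barrier, counted from the separated molecules, by 4.6 kcal/mol. Turn to the other solvent, and at B3LYP-D3(BJ)/def2-SVP, in electronic energy, a conductor-like polarizable continuum model of toluene in place of the gas phase raises the barrier, counted from the separated molecules, by 2.7 kcal/mol. Its second model completes the set: at B3LYP-D3(BJ)/def2-SVP, in electronic energy, the SMD (solvation model based on density) continuum model of toluene in place of the gas phase raises the barrier, counted from the separated molecules, by 3.1 kcal/mol.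

And where does the step lead?

The path closes on a reaction energy that comes to -21.9 kcal/mol in electronic energy between the minima at the two ends of the path at ωB97M-V/def2-TZVP//B3LYP-D3(BJ)/def2-SVP in the gas phase.

The same path shows a reaction energy that comes to -15.5 kcal/mol in electronic energy between the minima at the two ends of the path at B3LYP-D3(BJ)/def2-SVP in the gas phase.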